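In `[H]/N=[CH:6]/[N:2](C)[CH:5]=[O:7]` the nitrogen N2 carries three groups: a methyl group, the formyl carbon C5 with its oxygen O7, and the imine carbon C6, which is itself doubly bonded to a nitrogen bearing one hydrogen. In `[H]/N=[CH:6]/[O:7]/[CH:5]=[N:2]/C` the same imine carbon sits on O7, and N2 keeps only the methyl group and C5. The whole change is written as `[H]/N=[CH:6]/[N:2](C)[CH:5]=[O:7]>>[H]/N=[CH:6]/[O:7]/[CH:5]=[N:2]/C`.

Read from the drawings, the formimidoyl group moves from nitrogen to oxygen across the amide unit. The bond C6-O7 forms and the bond N2-C6 breaks. Within the amide unit, N2-C5 rises to a double bond, while C5-O7 drops to a single bond. C5 stays attached to both heteroatoms throughout, and C6 is passed between them, so that at the saddle point the reacting atoms N2, C5, O7 and C6 form a ring of four atoms.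

The saddle point and the minima on both sides of it were optimised at B3LYP-D3(BJ)/def2-SVP in the gas phase. Every other level discussed below is a single point on those structures. Two questions are then open for this case. How high is the barrier for passing C6 from N2 to O7? How does that number differ among the levels applied to this saddle point?

A convention is needed for what comes next: barriers are counted from the minimum at the reactant end of the path; unless something else is named they are given in electronic energy, in the gas phase, at B3LYP-D3(BJ)/def2-SVP.

The shifts are taken up ahead of the absolute values. The part played by the dispersion correction can be isolated, and at B3LYP-D3(BJ)/def2-SVP, in electronic energy, the D3(BJ) dispersion term moves the barrier, counted from the minimum at the reactant end of the path, by 0.8 kcal/mol, which counts as about the same. Turning to the second level in the series, set against B3LYP-D3(BJ)/def2-SVP, M06-2X/def2-TZVP//B3LYP-D3(BJ)/def2-SVP moves the barrier, counted from the minimum at the reactant end of the path, by 0.4 kcal/mol, which counts as about the same, both in electronic energy in the gas phase. For the third, set against B3LYP-D3(BJ)/def2-SVP, ωB97M-V/def2-TZVP//B3LYP-D3(BJ)/def2-SVP lowers the barrier, counted from the minimum at the reactant end of the path, by 1.7 kcal/mol, both in electronic energy in the gas phase.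

What is shown by these figures concerns this one saddle point and these levels only; nothing beyond that is claimed. As for the barriers themselves, with the saddle point and the minima on both sides kept as optimised at B3LYP-D3(BJ)/def2-SVP, the barrier in electronic energy above the minimum at the reactant end of the path in the gas phase comes to 61.5 kcal/mol at B3LYP-D3(BJ)/def2-SVP, 60.7 kcal/mol at B3LYP/def2-SVP, 62.0 kcal/mol at M06-2X/def2-TZVP and 59.9 kcal/mol at ωB97M-V/def2-TZVP.

The energy of the product side is a separate matter. Where does the oxygen-bound isomer lie relative to the nitrogen-bound one? At the geometry's own level the calculation gives a reaction energy in electronic energy between the minima at the two ends of the path at B3LYP-D3(BJ)/def2-SVP in the gas phase that comes to 24.1 kcal/mol. With the dispersion term left out, there is a reaction energy in electronic energy between the minima at the two ends of the path at B3LYP/def2-SVP//B3LYP-D3(BJ)/def2-SVP in the gas phase that comes to 22.9 kcal/mol. The next single point yields a reaction energy in electronic energy between the minima at the two ends of the path at M06-2X/def2-TZVP//B3LYP-D3(BJ)/def2-SVP in the gas phase that comes to 21.3 kcal/mol. The remaining one has a reaction energy in electronic energy between the minima at the two ends of the path at ωB97M-V/def2-TZVP//B3LYP-D3(BJ)/def2-SVP in the gas phase that comes to 21.7 kcal/mol.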